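Notes to self on `C[C:8](/[CH:7]=[C:1](/c1ccc(Cl)cc1)[CH:2]=[CH2:5])=[C:9]=O>>C[C:8]1=[CH:7][C:1](c2ccc(Cl)cc2)=[CH:2][CH2:5][C:9]1=O`. Bonds: C9-C5 forms, the one new bond drawn. C9-C8 drops to a single bond, C7-C1 drops to a single bond, and C2-C5 drops to a single bond. C8-C7 rises to a double bond, and C1-C2 rises to a double bond. The open chain runs C5, C2, C1, C7, C8, C9, with the methyl group on C8, the chlorophenyl group on C1 and the oxygen staying on C9. C5 starts as a methylene end and finishes as a ring carbon bonded to the carbonyl carbon C9. The product `CC1=CC(c2ccc(Cl)cc2)=CCC1=O` holds a six-membered ring.

The step drawn here, read from left to right, is a six-electron ring closure of a dienylketene to a cyclohexa-2,4-dienone.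

Open points, to settle one by one. How high is the barrier for making C9-C5? What happens to that number on going from bare electronic energy to the other kinds of energy? And where does `C=C/C(=C\C(C)=C=O)c1ccc(Cl)cc1` end up once the ring is shut?

Convention for everything below: the level is ωB97M-V/def2-TZVP//B3LYP-D3(BJ)/def2-SVP in the gas phase and the energies are given in electronic energy, unless something else is named; a barrier is counted from the minimum at the reactant end of the path. The bare number for this step is a barrier in electronic energy above the minimum at the reactant end of the path at ωB97M-V/def2-TZVP//B3LYP-D3(BJ)/def2-SVP in the gas phase that comes to 10.0 kcal/mol.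

Now walk through the kinds of energy, one term at a time. Zero-point energy is the vibrational energy that a molecule retains even at absolute zero. With that term included, the step has a barrier in electronic energy with zero-point energy above the minimum at the reactant end of the path at ωB97M-V/def2-TZVP//B3LYP-D3(BJ)/def2-SVP in the gas phase that comes to 9.6 kcal/mol. For the correction on its own, going from electronic energy to electronic energy with zero-point energy at B3LYP-D3(BJ)/def2-SVP in the gas phase moves the barrier, counted from the minimum at the reactant end of the path, by 0.4 kcal/mol, which counts as about the same.

Enthalpy comes next, and here the step shows a barrier in enthalpy above the minimum at the reactant end of the path at ωB97M-V/def2-TZVP//B3LYP-D3(BJ)/def2-SVP in the gas phase that comes to 9.0 kcal/mol. Its correction has its own entry: going from electronic energy to enthalpy at B3LYP-D3(BJ)/def2-SVP in the gas phase moves the barrier, counted from the minimum at the reactant end of the path, by 1.0 kcal/mol, which counts as about the same.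

Free energy now, harmonic treatment to begin with. The step has a barrier in free energy (harmonic, 1 atm) above the minimum at the reactant end of the path at ωB97M-V/def2-TZVP//B3LYP-D3(BJ)/def2-SVP in the gas phase that comes to 10.6 kcal/mol. Changing the standard state gives a barrier in free energy (harmonic, 1 M) above the minimum at the reactant end of the path at ωB97M-V/def2-TZVP//B3LYP-D3(BJ)/def2-SVP in the gas phase that comes to 10.6 kcal/mol. For the correction, going from electronic energy to free energy (harmonic, 1 atm) at B3LYP-D3(BJ)/def2-SVP in the gas phase moves the barrier, counted from the minimum at the reactant end of the path, by 0.6 kcal/mol, which counts as about the same.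

Then the low modes. Handling them after Grimme gives a barrier in free energy (low modes after Grimme, 1 atm) above the minimum at the reactant end of the path at ωB97M-V/def2-TZVP//B3LYP-D3(BJ)/def2-SVP in the gas phase that comes to 10.4 kcal/mol. In the other standard state the step has a barrier in free energy (low modes after Grimme, 1 M) above the minimum at the reactant end of the path at ωB97M-V/def2-TZVP//B3LYP-D3(BJ)/def2-SVP in the gas phase that comes to 10.4 kcal/mol. For this correction, going from electronic energy to free energy (low modes after Grimme, 1 atm) at B3LYP-D3(BJ)/def2-SVP in the gas phase moves the barrier, counted from the minimum at the reactant end of the path, by 0.4 kcal/mol, which counts as about the same.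

That leaves the end of the path, at `CC1=CC(c2ccc(Cl)cc2)=CCC1=O`. The step has a reaction energy of -33.5 kcal/mol in electronic energy between the minima at the two ends of the path at ωB97M-V/def2-TZVP//B3LYP-D3(BJ)/def2-SVP in the gas phase. The step shows a reaction energy of -33.1 kcal/mol in electronic energy between the minima at the two ends of the path at B3LYP-D3(BJ)/def2-SVP in the gas phase.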